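Which bonds must you make and break to get across this arrow, `F[C:9]F.C[C:8](C)=[CH:4]Cl>>C[C:8]1(C)[C:9](F)(F)[C@@H:4]1Cl`? The step drawn here, read from left to right, is an addition of a singlet carbene to an alkene (cyclopropanation). C9-C8 and C9-C4 form as new bonds, and no bond breaks. C8-C4, drawn double on the left, drops to a single bond. What do you have on the left? One molecule is difluorocarbene, `F[C:9]F`, where C9 carries two fluorine atoms and nothing else. The other is the chloroalkene `C[C:8](C)=[CH:4]Cl`. What sits at its reacting atoms? C8 bears two methyl groups, and C4 bears one hydrogen and one chlorine atom. And on the right? You have one molecule, the cyclopropane `C[C:8]1(C)[C@@H:4](Cl)[C:9]1(F)F`, whose ring holds C8, C9 and C4, with C4 drawn as a stereocentre. One set of geometries, optimised at B3LYP-D3(BJ)/def2-SVP, serves both levels; a reaction energy is the difference between the separate, relaxed molecules of the two sides; electronic energies in the gas phase are used throughout. The reaction energy of this step is -50.9 kcal/mol at B3LYP-D3(BJ)/def2-SVP, -41.9 kcal/mol at B3LYP-D3(BJ)/def2-TZVP, a shift of +9.0 kcal/mol. Over 134 counted steps of this class, the shift has a median of +9.4 kcal/mol, eight of ten from +8.7 kcal/mol to +10.1 kcal/mol; this step, one of those counted, lies inside that span. Given a further step of the class, add 9.4 kcal/mol to its reaction energy at B3LYP-D3(BJ)/def2-SVP to estimate the one at B3LYP-D3(BJ)/def2-TZVP, usually to within 0.7 kcal/mol, as far as that span reaches from the median; the margin tells how well the one level can stand in for the other in this class, not how accurate either is. This step by the rule: -50.9 kcal/mol plus 9.4 kcal/mol comes to -41.5 kcal/mol, where B3LYP-D3(BJ)/def2-TZVP gives -41.9 kcal/mol; the two values lie 0.4 kcal/mol apart, inside the margin.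

How often such an estimate holds was counted on some computed cases of the class; for further cases it may hold less often.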